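`CC(=O)[N-:9]/[N+:7](C)=[N:8]/C.C[CH:1]=[CH2:6]`

Two new bonds, N8-C6 and N9-C1, have to be made in `CC(=O)[N-:9]/[N+:7](C)=[N:8]/C.C[CH:1]=[CH2:6]>>CC(=O)[N:9]1[N:7](C)[N:8](C)[CH2:6][C@H:1]1C`. As drawn, from left to right, this step is a 1,3-dipolar cycloaddition of an azimine to an alkene.

On the reactant side stand two separate molecules. The azimine is an open chain of three nitrogens: N9 carries an acetyl group and a formal negative charge, the middle atom N7 carries a methyl group and a formal positive charge, and N8, joined to N7 by a double bond, carries a methyl group of its own. The alkene is propene, in which C1 bears a methyl group and one hydrogen, and C6 is a methylene end. N8-C6 forms between the methyl-bearing end of the nitrogen chain and that methylene end, and N9-C1 forms between the acetyl-bearing nitrogen and the methyl-bearing alkene carbon. N8-N7 drops to a single bond, and C6-C1 drops to a single bond as well. The product `CC(=O)[N:9]1[C@H:1](C)[CH2:6][N:8](C)[N:7]1C` is a saturated five-membered ring of three nitrogens and two carbons. The formal charges of N9 and N7 are gone in it. N8 now has three single-bonded neighbours: its methyl group, N7 and C6. C1 is a stereocentre, with its methyl group, one hydrogen, C6 and N9 around it, in the configuration drawn.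

Each reaction energy is taken between the separate, relaxed molecules of the two sides; the two levels differ in how the energy is computed, not in the structures: the geometries are those of B3LYP-D3(BJ)/def2-SVP; electronic energies in the gas phase are used throughout. This step's reaction energy reads -41.6 kcal/mol at B3LYP/def2-SVP and -50.3 kcal/mol at B3LYP-D3(BJ)/def2-SVP; the shift is -8.7 kcal/mol. Within the class, over 232 counted steps, the shift has its median at -9.4 kcal/mol; -10.9 kcal/mol to -7.8 kcal/mol holds eight of ten; this step is among those counted and lies inside that span. On a further step of the class, its reaction energy at B3LYP/def2-SVP less 9.4 kcal/mol stands for the one at B3LYP-D3(BJ)/def2-SVP, give or take 1.6 kcal/mol, that span's farthest reach from its median; what the margin covers is the shift's spread among the counted steps, not the error of either level. For this step the rule yields -41.6 kcal/mol less 9.4 kcal/mol, that is -51.0 kcal/mol, against -50.3 kcal/mol at B3LYP-D3(BJ)/def2-SVP; the difference, 0.7 kcal/mol, is inside the margin.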